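`[O-][N+:6]([O-])=[C:7](c1cccc(F)c1)c1cccc(F)c1.[CH2:9]=[O:3]`

Two benzene rings sit on C7, each with a fluorine atom in the meta position, and C7 is double-bonded to N6, which bears two oxygen atoms. C9 bears two hydrogen atoms and is double-bonded to O3. The step as drawn is `[O-][N+:6]([O-])=[C:7](c1cccc(F)c1)c1cccc(F)c1.[CH2:9]=[O:3]>>O=[N+:6]([O-])[C:7](c1cccc(F)c1)(c1cccc(F)c1)[CH2:9][O-:3]`. As drawn, from left to right, this step is an addition of a nitronate to an aldehyde, the carbon-carbon step of the Henry reaction. Partner A is `[O-][N+:6]([O-])=[C:7](c1cccc(F)c1)c1cccc(F)c1`, which bears N6 and C7, and partner B is `[CH2:9]=[O:3]`, which bears O3 and C9.

As drawn, partner A has a positive N6 and two negative oxygen atoms, for a net negative charge, and partner B is neutral. One bond forms, C7-C9, and each of the two carbons ends with four neighbours. C7-N6 drops to a single bond, and C9-O3 drops to a single bond. In the product, the negative charges stand on O3 and on one oxygen of N6, and the other oxygen on N6 is double-bonded. Three questions are open. Which partner gives electrons to the other? How far has C7-C9 come at the saddle point, and what has become of C7-N6 and C9-O3 by then? How high is the barrier, and where does the step end?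

The frontier orbitals bear on the direction of electron flow, and the calculation places the HOMO of partner A at -5.2 eV at B3LYP-D3(BJ)/ma-def2-SVP (with p functions on hydrogen) and the LUMO of partner B at -1.7 eV at B3LYP-D3(BJ)/ma-def2-SVP (with p functions on hydrogen). The gap from the HOMO of partner B to the LUMO of partner A at B3LYP-D3(BJ)/ma-def2-SVP (with p functions on hydrogen), 6.5 eV, is larger than the gap from the HOMO of partner A to the LUMO of partner B at B3LYP-D3(BJ)/ma-def2-SVP (with p functions on hydrogen), 3.6 eV. Here the bond orders are of Wiberg's kind, in the IAO basis and the charges are IAO charges, at B3LYP-D3(BJ)/ma-def2-SVP (with p functions on hydrogen). With these charges, partner A has given up 0.50 e of charge at the transition state, and partner B has taken up 0.50 e of charge at the transition state. For C9 the path shows a charge of 0.16 e on C9 at the reactant end of the path, then a charge of 0.06 e on C9 at the transition state. For C7 it shows a charge of -0.06 e on C7 at the reactant end of the path, then a charge of -0.01 e on C7 at the transition state.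

Now the geometry of the new bond. The optimised structures show a C7-C9 distance of 1.90 Å, then a C7-C9 distance of 1.66 Å at the product end of the path. The three bonds in play carry a bond order of 0.56 for C7-C9 at the transition state, a bond order of 1.02 for C7-N6 and a bond order of 1.41 for C9-O3. C7-C9 stands at 68% of its change in bond order. On the position of this point along the path, the saddle point is late, and the path runs in one stage.

The energies remain. For them, the level is ωB97M-V/def2-TZVP//B3LYP-D3(BJ)/ma-def2-SVP (with p functions on hydrogen) in a conductor-like polarizable continuum model of dimethyl sulfoxide, the energies are given in electronic energy and a barrier is counted from the complex of the two partners, unless something else is named; the geometries were optimised in that medium too. The calculation gives a barrier of 7.5 kcal/mol at ωB97M-V/def2-TZVP//B3LYP-D3(BJ)/ma-def2-SVP (with p functions on hydrogen) in a conductor-like polarizable continuum model of dimethyl sulfoxide, in electronic energy, above the complex of the two partners. The end of the step comes with a 4.0 kcal/mol reaction energy at ωB97M-V/def2-TZVP//B3LYP-D3(BJ)/ma-def2-SVP (with p functions on hydrogen) in a conductor-like polarizable continuum model of dimethyl sulfoxide, in electronic energy, between the minima at the two ends of the path.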